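Student: When someone quotes the barrier of this cycloaddition, which number do they mean?

Tutor: Let us begin with the structures. In `CC[N+:7](=[CH2:2])[O-:9]` the carbon C2 is an unsubstituted methylene end, N7 carries an ethyl group and a formal positive charge, and O9 carries the negative one. In `N#CC[CH:4]=[CH2:3]` C3 is the terminal alkene carbon, and C4 bears a methylene group that leads on to the cyano group. The bond C2-C3 forms and the bond O9-C4 forms, giving `CC[N:7]1[CH2:2][CH2:3][C@@H:4](CC#N)[O:9]1`. C2-N7 drops to a single bond, and C3-C4 drops to a single bond. The reacting atoms make a ring of five atoms at the transition state, which is endo.

The forecaster reasoned that the cyano group would not conjugate with the alkene, since a methylene group lies between them. It reasoned that the nitrone should be small and reactive, so the barrier was expected in the normal range for additions to simple alkenes. The forecaster argued that trading two pi bonds for two sigma bonds should release energy.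

To attach numbers we need a convention: the level is ωB97M-V/def2-TZVP//B3LYP-D3(BJ)/def2-SVP in the gas phase and the energies are given in electronic energy, unless something else is named; a barrier is counted from the separated molecules. For the saddle point the calculation gives a barrier in electronic energy above the separated molecules at ωB97M-V/def2-TZVP//B3LYP-D3(BJ)/def2-SVP in the gas phase that comes to 11.4 kcal/mol. On the height of the climb, the blind forecast of 15.0 kcal/mol for the barrier in electronic energy above the separated molecules at ωB97M-V/def2-TZVP//B3LYP-D3(BJ)/def2-SVP in the gas phase came out 3.6 kcal/mol too high. The blind forecast of -27.0 kcal/mol for the reaction energy in electronic energy between the separate, relaxed molecules of the two sides at ωB97M-V/def2-TZVP//B3LYP-D3(BJ)/def2-SVP in the gas phase came out 9.4 kcal/mol too high.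

Now change the kind of energy, one step at a time. With zero-point energy, going from electronic energy to electronic energy with zero-point energy at B3LYP-D3(BJ)/def2-SVP in the gas phase raises the barrier, counted from the separated molecules, by 1.7 kcal/mol. Next, going from electronic energy to enthalpy at B3LYP-D3(BJ)/def2-SVP in the gas phase moves the barrier, counted from the separated molecules, by 1.0 kcal/mol, which counts as about the same. The free energy is the next stop: going from electronic energy to free energy (harmonic, 1 atm) at B3LYP-D3(BJ)/def2-SVP in the gas phase raises the barrier, counted from the separated molecules, by 14.3 kcal/mol. With the low modes treated after Grimme one finds a barrier in free energy (low modes after Grimme, 1 atm) above the separated molecules at ωB97M-V/def2-TZVP//B3LYP-D3(BJ)/def2-SVP in the gas phase that comes to 26.4 kcal/mol. The standard state of a free energy fixes the reference concentration or pressure at which every species is counted. Changing it leads to a barrier in free energy (low modes after Grimme, 1 M) above the separated molecules at ωB97M-V/def2-TZVP//B3LYP-D3(BJ)/def2-SVP in the gas phase that comes to 24.5 kcal/mol.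

Last comes the level of theory: on the geometries optimised at B3LYP-D3(BJ)/def2-SVP, the saddle point's and those of the minima on both sides, the barrier in electronic energy above the separated molecules in the gas phase comes to 5.7 kcal/mol at B3LYP-D3(BJ)/def2-SVP, 5.0 kcal/mol at B3LYP-D3(BJ)/6-31G(d), 10.6 kcal/mol at B3LYP-D3(BJ)/def2-TZVP, 12.1 kcal/mol at M06-2X/def2-TZVP and 11.4 kcal/mol at ωB97M-V/def2-TZVP. Against the geometry's own level, in electronic energy in the gas phase, the change from B3LYP-D3(BJ)/def2-SVP to B3LYP-D3(BJ)/def2-TZVP//B3LYP-D3(BJ)/def2-SVP raises the barrier, counted from the separated molecules, by 5.0 kcal/mol. Likewise, in electronic energy in the gas phase, the change from B3LYP-D3(BJ)/def2-SVP to M06-2X/def2-TZVP//B3LYP-D3(BJ)/def2-SVP raises the barrier, counted from the separated molecules, by 6.4 kcal/mol.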